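Study notes, starting with the groups on the drawing: `CC(C)(C)[C:3](=[O:9])[N-:5][N+:8]#[C:6]c1ccccc1>>CC(C)(C)[c:3]1[o:9][c:6](-c2ccccc2)[n:8][n:5]1`. A tert-butyl group sits on C3, the carbonyl carbon, and a phenyl group sits on C6, the carbon at the other end of the chain. The step drawn here, read from left to right, is a ring closure of an N-acyl nitrile imine to a 1,3,4-oxadiazole.

The left side is one open-chain molecule, `CC(C)(C)[C:3](=[O:9])[N-:5][N+:8]#[C:6]c1ccccc1`. Its chain runs from O9 through C3, N5 and N8 to C6, with O9 double-bonded to C3 and C6 triple-bonded to N8. N5 carries a formal negative charge and N8 a formal positive charge, so the molecule as a whole is neutral. The right side is also one molecule, `CC(C)(C)[c:3]1[n:5][n:8][c:6](-c2ccccc2)[o:9]1`, a five-membered ring with one oxygen, two nitrogens and two carbons in it. It carries no formal charges. The new bond is C6-O9, which joins the two ends of the chain and closes the ring. That bond puts the phenyl-bearing carbon directly on the former carbonyl oxygen. No bond is drawn as breaking outright; the remaining changes in the drawing are changes of bond multiplicity. In the Kekulé form of the ring, C3-O9 drops to a single bond, N5-C3 rises to a double bond, and C6-N8 drops from a triple bond to a double bond.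

The class is one in which one molecule becomes another; a single level serves throughout, B3LYP-D3(BJ)/def2-SVP in the gas phase, for geometries and harmonic frequencies too; the two reaction energies told here are taken between the reactant and the product, each at its lowest located minimum, as the product side's energy less the reactant side's; each species counts as an ideal gas at 1 atm, 298.15 K. The correction of this step is +3.9 kcal/mol: its reaction energy is -32.6 kcal/mol in electronic energy and -28.7 kcal/mol in free energy. This correction is made of +0.9 kcal/mol in zero-point energy and thermal enthalpy and +3.0 kcal/mol in the entropy term. Class aside, over 14,077 computed steps in which one molecule becomes another, none larger than 26 non-hydrogen atoms, around a median of 0.0 kcal/mol, four in five of the corrections lie from -1.7 kcal/mol to +2.8 kcal/mol; for any such step of a class not counted here the electronic reaction energy stands as the estimate; margin 2.8 kcal/mol. +3.7 kcal/mol is the median correction of 134 counted steps of this one class; four in five of them lie from +3.3 kcal/mol to +4.4 kcal/mol; the step told here stands inside that range. The finer rule puts the reaction energy in free energy of a further step of the class at its electronic reaction energy plus 3.7 kcal/mol, margin 0.7 kcal/mol, as far as that range reaches from the median; both margins are on the correction between the two kinds of energy, neither on the level's own error. On this step the coarser rule adds nothing: -32.6 kcal/mol against -28.7 kcal/mol computed, 3.9 kcal/mol apart, outside the coarser rule's margin of 2.8 kcal/mol. By the class's median, -32.6 kcal/mol plus 3.7 kcal/mol, the estimate for this step is -28.9 kcal/mol: a gap of 0.2 kcal/mol to the computed -28.7 kcal/mol, inside the class's margin of 0.7 kcal/mol; on this step the class's rule is the closer of the two. B3LYP-D3(BJ)/def2-SVP puts this step's electronic reaction energy too high: on the same geometries ωB97M-V/def2-TZVP gives -42.2 kcal/mol.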